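Four terminal alkynes meet one and the same nitrone and differ in a single group: which quantity goes along with the barrier of their cycloaddition when that group is changed?

The reaction of the dimethoxyboryl member, with its reacting atoms labelled, runs `C=CC[N+:2](=[CH2:3])[O-:8].COB(OC)[C:6]#[CH:5]>>C=CC[N:2]1[CH2:3][CH:5]=[C:6](B(OC)OC)[O:8]1`. The partner common to all four members is `C=CC[N+:2](=[CH2:3])[O-:8]`. Its N2 carries an allyl group and a formal positive charge; it is joined to the methylene carbon C3 by a double bond and, by a single bond, to O8, which carries a formal negative charge. The other partner is an alkyne whose terminal carbon C5 bears a hydrogen and whose inner carbon C6 bears the group that varies.

Two bonds form in every member, C3-C5 and O8-C6. They close a ring of five atoms: N2, C3, C5, C6 and O8. C3-N2 drops to a single bond, and C5-C6, drawn triple in the alkyne, is drawn double in the ring of the product `C=CC[N:2]1[CH2:3][CH:5]=[C:6](B(OC)OC)[O:8]1`. The allyl group on N2 keeps its double bond and takes no part in the bonds that are drawn as changing. At the transition state the reacting atoms form a ring of five atoms in each of the four members.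

The comparison covers one drawn orientation for each member: C3 is joined to the terminal carbon, and O8 to the carbon that bears the group. The variation therefore sits directly on a reacting atom. C6 takes up the new bond to O8, and its neighbour C5 takes up the new bond to C3. Everything else in the two partners stays the same from member to member.

What changes is the atom bound to C6 and what hangs on it. In `[CH:5]#[C:6]B(OC)OC` that atom is boron, with two methoxy groups. In `[CH:5]#[C:6]C(C)(C)C` it is a carbon with three methyl groups. In `[CH:5]#[C:6]c1ccc(F)cc1` it is a carbon of a benzene ring that bears fluorine opposite the alkyne. In `[CH:5]#[C:6][Si](C)(C)C` it is silicon, with three methyl groups. As drawn, the tert-butyl and 4-fluorophenyl members are bound to C6 through carbon, while the dimethoxyboryl and trimethylsilyl members are bound through another element. A second grouping cuts across the first: the tert-butyl and trimethylsilyl members share three methyl groups on a four-bonded atom.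

Several questions stand open at this point. How high is the barrier in each member? Does the energy of the whole reaction go with it? How do the two new bonds stand at the transition state, in bond order and in length?

The barrier comes first. As a convention for all that comes next, unless something else is named, an energy here is an electronic energy at ωB97M-V/def2-TZVP on geometries from B3LYP-D3(BJ)/def2-SVP in the gas phase and a barrier is counted from the separated molecules. For this cycloaddition, in rising order of the barrier in electronic energy above the separated molecules at ωB97M-V/def2-TZVP//B3LYP-D3(BJ)/def2-SVP in the gas phase: the dimethoxyboryl member, 8.1 kcal/mol; the trimethylsilyl member, 11.0 kcal/mol, and the tert-butyl member, 11.1 kcal/mol, about the same; the 4-fluorophenyl member, 12.6 kcal/mol. The series covers a range of 4.5 kcal/mol between the lowest and the highest value of the barrier in electronic energy above the separated molecules at ωB97M-V/def2-TZVP//B3LYP-D3(BJ)/def2-SVP in the gas phase in the series.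

Each member turns its two partners into the same kind of ring, and that ring carries the group on C6. The energy of this change is the next quantity to examine. In rising order of the reaction energy in electronic energy between the separate, relaxed molecules of the two sides at ωB97M-V/def2-TZVP//B3LYP-D3(BJ)/def2-SVP in the gas phase: the tert-butyl member, -53.1 kcal/mol, and the 4-fluorophenyl member, -52.4 kcal/mol, about the same; the dimethoxyboryl member, -46.2 kcal/mol; the trimethylsilyl member, -44.9 kcal/mol. Does the reaction energy go along with the barrier here? Among the four members, in three of the four pairs that differ in both, the lower barrier in electronic energy above the separated molecules at ωB97M-V/def2-TZVP//B3LYP-D3(BJ)/def2-SVP in the gas phase goes with the higher reaction energy between the separate, relaxed molecules of the two sides, in the other one with the lower; in one further pair the barrier differs though the reaction energy does not.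

Attention now moves to the transition state itself. Two matters can be kept apart for each new bond: how far its order has changed, and how long it is. A statement on the first needs a scale, and bond orders are Wiberg bond orders in the IAO basis, at B3LYP-D3(BJ)/def2-SVP. Seen along the reaction path, the transition state is early in all four members.

How far have the forming bonds come on average in each member? The two forming bonds have made 32% of their change in bond order on average at the transition state of the dimethoxyboryl member, and the two forming bonds have made 30% of their change in bond order on average at the transition state of the tert-butyl member. For the remaining two members, the two forming bonds have made 30% of their change in bond order on average at the transition state of the 4-fluorophenyl member, and the two forming bonds have made 33% of their change in bond order on average at the transition state of the trimethylsilyl member.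

An average leaves open how the change is shared between the two new bonds. How evenly do they change? In rising order of the synchronicity at the transition state: the dimethoxyboryl member, 0.63; the trimethylsilyl member, 0.74; the 4-fluorophenyl member, 0.81, and the tert-butyl member, 0.84, about the same. Two of the members carry a further statement on their pair of new bonds: at the transition state of the dimethoxyboryl member, O8-C6 is less advanced than C3-C5, and at the transition state of the trimethylsilyl member, O8-C6 is less advanced than C3-C5.

The optimised structures also give the distances themselves. The bond to look at next is C3-C5, which joins the methylene carbon of the nitrone to the terminal carbon of the alkyne. In rising order of the length of C3-C5 at the transition state: the dimethoxyboryl member, 2.00 Å; the trimethylsilyl member, 2.04 Å; the 4-fluorophenyl member, 2.15 Å, and the tert-butyl member, 2.17 Å, about the same. Does this distance go along with the barrier here? Among the four members, in every pair that differs in both, the lower barrier in electronic energy above the separated molecules at ωB97M-V/def2-TZVP//B3LYP-D3(BJ)/def2-SVP in the gas phase goes with the shorter C3-C5 distance at the transition state; in one further pair the barrier differs though that distance does not.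

The other new bond joins O8 to C6, the carbon that bears the varied group. In rising order of the length of O8-C6 at the transition state: the 4-fluorophenyl member, 2.24 Å, and the tert-butyl member, 2.25 Å, about the same; the trimethylsilyl member, 2.34 Å; the dimethoxyboryl member, 2.40 Å. And does this distance go along with the barrier? Among the four members, in every pair that differs in both, the lower barrier in electronic energy above the separated molecules at ωB97M-V/def2-TZVP//B3LYP-D3(BJ)/def2-SVP in the gas phase goes with the longer O8-C6 distance at the transition state; in one further pair the barrier differs though that distance does not.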